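On seeing the two structures, the forecaster thought of a single ring-closing addition. It reasoned that the carbon and oxygen ends of the charged three-atom unit would each bond to one carbon of the alkene. The structures as drawn set the frame: `C=CC[N+:5](=[CH2:2])[O-:7].[CH2:6]=[CH2:8]>>C=CC[N:5]1[CH2:2][CH2:6][CH2:8][O:7]1`. Here partner A is `C=CC[N+:5](=[CH2:2])[O-:7]`, which bears C2, N5 and O7, and partner B is `[CH2:6]=[CH2:8]`, which bears C6 and C8. C2-C6 forms and O7-C8 forms, and the product `C=CC[N:5]1[CH2:2][CH2:6][CH2:8][O:7]1` holds a ring of five atoms in which N5 stands between C2 and O7. The allyl group stays on N5 on both sides of the equation.

The forecaster reasoned that the substituents would leave the reacting ends unbiased. C2 bears only hydrogens, and the forecaster argued that nothing there should hold back the approach. The allyl group was thought to be a spectator, since its remote double bond should stay out of conjugation with the reacting unit. The forecaster judged that the alkene, having no activating group, would leave the barrier at the level of an unactivated addition. It expected the dispersion correction to bring that barrier down somewhat.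

For the geometry, the forecaster expected the two forming bonds to be close to each other in length, since neither molecule should polarise the other. It reasoned that the carbon-carbon bond, ending as the longer covalent bond, would also be slightly the longer one at the saddle point. The forecaster inferred that forming bonds still well away from their final lengths, along with a strongly exothermic ring closure, should go with an early transition state.

Now to the calculation, beginning with geometry. The reacting atoms form a ring of five atoms at the saddle point, and the path has a single stage. The optimised saddle point has a C2-C6 distance of 2.17 Å at the transition state, against a C2-C6 distance of 1.55 Å at the product end of the path. On this carbon-carbon contact, the blind forecast of 2.24 Å for C2-C6 at the transition state is 0.07 Å longer than the calculated value and counts as a hit. The other new contact appears with an O7-C8 distance of 2.16 Å, to be set beside an O7-C8 distance of 1.44 Å at the product end of the path. The blind forecast of 2.20 Å for O7-C8 at the transition state is 0.04 Å longer than the calculated value and counts as a hit.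

How far have the bonds come at that point? A convention is needed here: by bond order is meant the Wiberg bond order in the IAO basis, by charge the IAO charge, at B3LYP-D3(BJ)/def2-SVP. In these terms C2-C6 stands at 40% of its change in bond order at the transition state, and O7-C8 stands at 35% of its change in bond order. The alkene bond retains a C6-C8 bond order of 1.57, and the computed structure carries a synchronicity of 0.93 at the transition state. Regarding the position of the saddle point along the path, the blind forecast that the transition state would be early holds: the transition state is early.

The energies remain. For all of them, the level is B3LYP-D3(BJ)/def2-TZVP//B3LYP-D3(BJ)/def2-SVP in the gas phase and the energies are given in electronic energy, unless something else is named; a barrier is counted from the separated molecules. The ring closure comes with a -26.3 kcal/mol reaction energy in electronic energy between the separate, relaxed molecules of the two sides at B3LYP-D3(BJ)/def2-TZVP//B3LYP-D3(BJ)/def2-SVP in the gas phase. A decomposition is available at the level of the geometry: the 14.3 kcal/mol of electronic energy to distort partner A, the 6.3 kcal/mol of electronic energy to distort partner B and the electronic interaction energy of -13.9 kcal/mol between them add up to the barrier of 6.7 kcal/mol in electronic energy above the separated molecules at B3LYP-D3(BJ)/def2-SVP in the gas phase. With the larger basis set on the same structures, the calculation finds a 10.7 kcal/mol barrier in electronic energy above the separated molecules at B3LYP-D3(BJ)/def2-TZVP//B3LYP-D3(BJ)/def2-SVP in the gas phase. For this quantity, the blind forecast of 14.0 kcal/mol for the barrier in electronic energy above the separated molecules at B3LYP-D3(BJ)/def2-TZVP//B3LYP-D3(BJ)/def2-SVP in the gas phase lies 3.3 kcal/mol over the calculated value. With the geometries unchanged, a better level, ωB97M-V/def2-TZVP, gives this step a barrier of 11.6 kcal/mol and a reaction energy of -35.8 kcal/mol.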